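Begin at the reactant end of the path, before any bond has started to change. Two molecules stand at the start, and the step as drawn is `COC(=O)[N-:5]/[N+:9](C)=[N:7]/C.COC(=O)[CH:2]=[CH2:1]>>COC(=O)[N:5]1[N:9](C)[N:7](C)[C@H:2](C(=O)OC)[CH2:1]1`. The step drawn here, read from left to right, is a 1,3-dipolar cycloaddition of an azimine to an alkene.

What do you have on the left? Look at the chain of three nitrogen atoms, N5, N9 and N7. N9 is the middle atom, singly bonded to N5 and doubly bonded to N7. As drawn, N5 has the formal negative charge and N9 the formal positive charge. Now read off the groups. N5 bears a methoxycarbonyl group, N9 bears a methyl group, and N7 bears a methyl group as well. So both terminal nitrogens are substituted, each with a different group, and the middle nitrogen has a methyl group of its own.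

And the partner? It is methyl acrylate, an alkene of two carbons, C2 and C1, with a methyl ester group on one of them. C2 bears that ester group and one hydrogen. C1 is the methylene end, with two hydrogens and no other group.

Which bonds change? Two bonds form. N7-C2 forms between the methyl-bearing terminal nitrogen and the ester-bearing carbon. N5-C1 forms between the nitrogen with the methoxycarbonyl group and the methylene end. Two drawn double bonds give way as well: N7-N9 drops to a single bond, and C2-C1 drops to a single bond. No bond breaks in the drawn step.

What do you have on the right? The product has a ring of five atoms, running N5, N9, N7, C2, C1 and back to N5. Each of the three nitrogens now has three single bonds, and the formal charges of the left-hand molecule are gone. Every group stays where it was: the methoxycarbonyl group on N5, the methyl groups on N9 and N7, the ester group on C2. C2 is now a stereocentre, carrying hydrogen, the ester group, N7 and C1. C1 is a ring methylene between C2 and N5.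

The transition state on the path followed here has the endo shape, with the acrylate's carbonyl group s-cis to the C2-C1 double bond.

How far a bond has come means the share that it has made of its change in Wiberg bond order between the path's two ends; energies are electronic, at B3LYP-D3(BJ)/def2-SVP, in the gas phase, counted from the complex of the two partners. 6.6 kcal/mol up to the saddle point, -26.9 kcal/mol from end to end of the path. The saddle point in numbers: N7-C2 2.40 Å (bond order 0.24) and N5-C1 1.92 Å (bond order 0.47). On the mean the two forming bonds have come 35% of their way at the saddle point; the 45 steps of its class computed alike show a median of 39%, eight of ten between 35% and 41%: this step lies at the lower edge of that span. Halved at the median of their reaction energies, -26.9 kcal/mol, these steps show a median of 38% at the saddle points of the more downhill half and of 40% in the other half: in this class the bonds have come less far at the saddle points of the more downhill steps; this step is of the more downhill half. From class to class: of the 87 classes computed alike, the third whose median reaction energies are the most downhill (-107.9 kcal/mol to -31.5 kcal/mol) has its classes' saddle points at a median of 27%, the middle third 39%, the third at the uphill end (-9.5 kcal/mol to +39.7 kcal/mol) 51%; this step's class, at -26.9 kcal/mol, is of the middle third; for related steps textbooks know this direction, the more downhill the earlier the saddle point, as the Hammond postulate.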